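Start with what sits on the reacting atoms in `o1[cH:5][cH:7][cH:4][cH:8]1.FC(F)(F)/[N:2]=[CH:6]/c1ccccc1>>FC(F)(F)[N:2]1[C@H:8]2O[C@H:5]([CH:7]=[CH:4]2)[C@@H:6]1c1ccccc1`. N2 carries the trifluoromethyl group. C6, its partner across the double bond, carries a phenyl ring and one hydrogen. In the five-membered ring, C5 and C8 are the two carbons next to the oxygen, each with one hydrogen, and C7 and C4 lie between them.

The step drawn here, read from left to right, is a hetero-Diels-Alder reaction of a diene with a heterodienophile.

Two bonds form, C5-C6 and C8-N2. C6-N2 drops to a single bond, C5-C7 and C4-C8 drop to single bonds, and C7-C4 rises to a double bond. The oxygen stays on C5 and C8 and ends up as a bridge.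

What would a chemist make of that on sight? The forecaster reasoned that the furan ring would give up its aromatic stabilization only reluctantly. It thought the trifluoromethyl group should make the imine a decent acceptor, but the forecaster judged an imine a less willing partner than an activated alkene. For the overall energy, the forecaster reasoned that new sigma bonds should pay for the lost pi bonds, and that the sacrificed ring stabilization would eat into that gain.

Now for the numbers. The setting, unless another is named: electronic energy, ωB97M-V/def2-TZVP//B3LYP-D3(BJ)/def2-SVP, the gas phase, with a barrier measured from the separated molecules. The calculation puts the saddle point at a barrier of 24.3 kcal/mol at ωB97M-V/def2-TZVP//B3LYP-D3(BJ)/def2-SVP in the gas phase, in electronic energy, above the separated molecules. On the height of this climb, the blind forecast of 22.0 kcal/mol for the barrier in electronic energy above the separated molecules at ωB97M-V/def2-TZVP//B3LYP-D3(BJ)/def2-SVP in the gas phase proved 2.3 kcal/mol too low.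

Other kinds of energy put other figures on that same saddle point. Zero-point energy gives a barrier of 25.3 kcal/mol at ωB97M-V/def2-TZVP//B3LYP-D3(BJ)/def2-SVP in the gas phase, in electronic energy with zero-point energy, above the separated molecules. Enthalpy comes in at a barrier of 24.7 kcal/mol at ωB97M-V/def2-TZVP//B3LYP-D3(BJ)/def2-SVP in the gas phase, in enthalpy, above the separated molecules. Harmonic free energy stands at a barrier of 38.6 kcal/mol at ωB97M-V/def2-TZVP//B3LYP-D3(BJ)/def2-SVP in the gas phase, in free energy (harmonic, 1 atm), above the separated molecules. Grimme's treatment of the low modes gives a barrier of 39.0 kcal/mol at ωB97M-V/def2-TZVP//B3LYP-D3(BJ)/def2-SVP in the gas phase, in free energy (low modes after Grimme, 1 atm), above the separated molecules.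

A standard state is the reference at which a molecule's free energy is counted, and for dissolved species that reference is a fixed concentration instead of a fixed pressure. The molar standard state gives a barrier of 36.7 kcal/mol at ωB97M-V/def2-TZVP//B3LYP-D3(BJ)/def2-SVP in the gas phase, in free energy (harmonic, 1 M), above the separated molecules, and with Grimme's low modes a barrier of 37.1 kcal/mol at ωB97M-V/def2-TZVP//B3LYP-D3(BJ)/def2-SVP in the gas phase, in free energy (low modes after Grimme, 1 M), above the separated molecules.

Then there is the question of where the count begins. Move the zero to the minimum at the reactant end of the path and the calculation finds a barrier of 29.7 kcal/mol at ωB97M-V/def2-TZVP//B3LYP-D3(BJ)/def2-SVP in the gas phase, in electronic energy, above the complex of the two partners. In free energy with Grimme's low modes, that zero gives a barrier of 32.0 kcal/mol at ωB97M-V/def2-TZVP//B3LYP-D3(BJ)/def2-SVP in the gas phase, in free energy (low modes after Grimme, 1 atm), above the complex of the two partners. Counted from the complex of the two partners the barrier in electronic energy at B3LYP-D3(BJ)/def2-SVP in the gas phase is 7.1 kcal/mol higher than counted from the separated molecules. One caution: in a basis of this size each partner borrows the other's basis functions once the two are close, which lowers the complex and the transition state by a few kcal/mol against the separated molecules (basis-set superposition).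

Where does the step lead? The path ends with a reaction energy of 2.0 kcal/mol at ωB97M-V/def2-TZVP//B3LYP-D3(BJ)/def2-SVP in the gas phase, in electronic energy, between the minima at the two ends of the path. The same two minima also show a reaction energy of 8.2 kcal/mol at B3LYP-D3(BJ)/def2-SVP in the gas phase, in electronic energy, between the minima at the two ends of the path. The two sides, taken apart, have a reaction energy of -3.4 kcal/mol at ωB97M-V/def2-TZVP//B3LYP-D3(BJ)/def2-SVP in the gas phase, in electronic energy, between the separate, relaxed molecules of the two sides. The blind forecast of -5.0 kcal/mol for the reaction energy in electronic energy between the separate, relaxed molecules of the two sides at ωB97M-V/def2-TZVP//B3LYP-D3(BJ)/def2-SVP in the gas phase proved 1.6 kcal/mol too low, which counts as a hit.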